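`C[S:2]C1=CC(=O)C=CC1=O.C[C:9](=[O:5])[O:4][OH:8]`

I start with the atoms that react. Sulfur S2 carries a methyl group and a carbon of a six-membered ring. That ring holds two carbonyl groups, and one of them stands right next to the carbon bearing sulfur. On the other molecule, O8 carries H8 and is bonded to O4. O4 is bonded to C9, and C9 carries a methyl group and the double bond to O5.

Here is the step as drawn: `C[S:2]C1=CC(=O)C=CC1=O.C[C:9](=[O:5])[O:4][OH:8]>>C[S@:2](C1=CC(=O)C=CC1=O)=[O:8].C[C:9]([OH:5])=[O:4]`

I go through the changes bond by bond. S2-O8 forms. O8-O4 breaks. O8-H8 breaks, and H8-O5 forms. So two bonds form and two break. C9-O5 drops to a single bond. O4-C9 gains double-bond character. I now have the sulfoxide on one side and a carboxylic acid on the other.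

As drawn, from left to right, this step is an oxidation of a sulfide or thiophene at sulfur by a peracid. The barrier is computed for the neutral sulfide and the neutral peracid in the gas phase, so it gives no rate, and this step alone does not show how a sulfide compares with its sulfoxide.

I fix the geometry next. The saddle point and the minima on both sides are optimised at B3LYP-D3(BJ)/def2-SVP. Each other level is a single point on those structures. I have three questions. How high is the barrier at each level? What separates the two ends of the path? How far does each single point stand from the geometry's own level?

The level is B3LYP-D3(BJ)/def2-SVP in the gas phase, the energies are given in electronic energy and a barrier is counted from the complex of the two partners, unless something else is named.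

I begin with the barrier at the geometry's own level. The calculation finds a 23.1 kcal/mol barrier at B3LYP-D3(BJ)/def2-SVP in the gas phase, in electronic energy, above the complex of the two partners. Now the first single point. For this one I write down a 19.0 kcal/mol barrier at B3LYP/6-31G(d)//B3LYP-D3(BJ)/def2-SVP in the gas phase, in electronic energy, above the complex of the two partners. The second single point comes next. Here I note a 28.8 kcal/mol barrier at ωB97M-V/def2-TZVP//B3LYP-D3(BJ)/def2-SVP in the gas phase, in electronic energy, above the complex of the two partners.

Now the two ends of the path, with the levels in the same order. The starting entry is a reaction energy of -27.6 kcal/mol at B3LYP-D3(BJ)/def2-SVP in the gas phase, in electronic energy, between the minima at the two ends of the path. Next I have a reaction energy of -26.8 kcal/mol at B3LYP/6-31G(d)//B3LYP-D3(BJ)/def2-SVP in the gas phase, in electronic energy, between the minima at the two ends of the path. The third entry is a reaction energy of -38.1 kcal/mol at ωB97M-V/def2-TZVP//B3LYP-D3(BJ)/def2-SVP in the gas phase, in electronic energy, between the minima at the two ends of the path.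

That leaves the shifts in the barrier, again in this order. In electronic energy in the gas phase, the change from B3LYP-D3(BJ)/def2-SVP to B3LYP/6-31G(d)//B3LYP-D3(BJ)/def2-SVP lowers the barrier, counted from the complex of the two partners, by 4.1 kcal/mol. I turn to the second single point, and in electronic energy in the gas phase, the change from B3LYP-D3(BJ)/def2-SVP to ωB97M-V/def2-TZVP//B3LYP-D3(BJ)/def2-SVP raises the barrier, counted from the complex of the two partners, by 5.7 kcal/mol.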